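What do the drawings settle before any energy is known? The reaction is `C[C@:9]1(c2cc(F)cc(F)c2)[CH:2]=[CH:3][CH2:4][S:8]1(=O)=O>>C/[C:9](c1cc(F)cc(F)c1)=[CH:2]/[CH:3]=[CH2:4].O=[S:8]=O`, and its ring has five atoms: S8, C9, C2, C3 and C4. C9 bears a methyl group and a difluorophenyl group, and it is bonded to S8 and C2. C4 is a methylene group next to S8, and S8 carries two oxygens. C2 and C3 are joined by the ring's double bond. Two bonds must break, C9-S8 and C4-S8. C9-C2 rises to a double bond, C3-C4 rises to a double bond, and C2-C3 drops to a single bond.

As drawn, from left to right, this step is a cheletropic loss of sulfur dioxide from a 3-sulfolene to a diene.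

What might this cost, judged from the structures alone? The forecaster reasoned that C9-S8 would be the weaker of the two bonds to sulfur. It reasoned that the aryl ring could delocalise the character building at C9, and that the barrier should lie below that of the bare parent ring. Breaking two bonds to sulfur should be uphill in electronic energy. The forecaster thought that conjugation of the diene with the aryl ring would pull that reaction energy down.

How high is the barrier, then? The terms of the count must be fixed first: the level is ωB97M-V/def2-TZVP//B3LYP-D3(BJ)/def2-SVP in the gas phase and the energies are given in electronic energy, unless something else is named; a barrier is counted from the reactant at its lowest located minimum. The calculation finds a 32.4 kcal/mol barrier in electronic energy above the reactant at its lowest located minimum at ωB97M-V/def2-TZVP//B3LYP-D3(BJ)/def2-SVP in the gas phase. The blind forecast of 28.0 kcal/mol for the barrier in electronic energy above the reactant at its lowest located minimum at ωB97M-V/def2-TZVP//B3LYP-D3(BJ)/def2-SVP in the gas phase came out 4.4 kcal/mol too low.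

Is one number enough for one saddle point? With zero-point energy in the count, the step shows a 30.1 kcal/mol barrier in electronic energy with zero-point energy above the reactant at its lowest located minimum at ωB97M-V/def2-TZVP//B3LYP-D3(BJ)/def2-SVP in the gas phase. The enthalpy of activation is the heat content of the saddle point less that of the reactant, vibrational and thermal energy included. Enthalpy brings a 30.7 kcal/mol barrier in enthalpy above the reactant at its lowest located minimum at ωB97M-V/def2-TZVP//B3LYP-D3(BJ)/def2-SVP in the gas phase. Free energy gives a 29.1 kcal/mol barrier in free energy (harmonic, 1 atm) above the reactant at its lowest located minimum at ωB97M-V/def2-TZVP//B3LYP-D3(BJ)/def2-SVP in the gas phase. With the low modes handled after Grimme, the step has a 29.2 kcal/mol barrier in free energy (low modes after Grimme, 1 atm) above the reactant at its lowest located minimum at ωB97M-V/def2-TZVP//B3LYP-D3(BJ)/def2-SVP in the gas phase. The standard state is the remaining choice, with a 29.1 kcal/mol barrier in free energy (harmonic, 1 M) above the reactant at its lowest located minimum at ωB97M-V/def2-TZVP//B3LYP-D3(BJ)/def2-SVP in the gas phase beside a 29.2 kcal/mol barrier in free energy (low modes after Grimme, 1 M) above the reactant at its lowest located minimum at ωB97M-V/def2-TZVP//B3LYP-D3(BJ)/def2-SVP in the gas phase. What does the geometry's own level say on this? Going from electronic energy to free energy (harmonic, 1 atm) at B3LYP-D3(BJ)/def2-SVP in the gas phase lowers the barrier, counted from the reactant at its lowest located minimum, by 3.3 kcal/mol.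

How much depends on the method? Keeping the structures of the saddle point and of the minima on both sides as B3LYP-D3(BJ)/def2-SVP gave them, the barrier in electronic energy above the reactant at its lowest located minimum in the gas phase is 18.4 kcal/mol at B3LYP-D3(BJ)/def2-SVP, 20.0 kcal/mol at B3LYP/6-31G(d), 27.3 kcal/mol at ωB97X-D/def2-SVP and 32.4 kcal/mol at ωB97M-V/def2-TZVP. Taken singly, in electronic energy in the gas phase, the change from B3LYP-D3(BJ)/def2-SVP to B3LYP/6-31G(d)//B3LYP-D3(BJ)/def2-SVP raises the barrier, counted from the reactant at its lowest located minimum, by 1.5 kcal/mol. Likewise, in electronic energy in the gas phase, the change from B3LYP-D3(BJ)/def2-SVP to ωB97X-D/def2-SVP//B3LYP-D3(BJ)/def2-SVP raises the barrier, counted from the reactant at its lowest located minimum, by 8.9 kcal/mol.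

Does a surrounding continuum move the number? Going from the gas phase to a conductor-like polarizable continuum model of toluene at B3LYP-D3(BJ)/def2-SVP, in electronic energy, moves the barrier, counted from the reactant at its lowest located minimum, by 0.6 kcal/mol, which counts as about the same. Next, going from the gas phase to the SMD (solvation model based on density) continuum model of toluene at B3LYP-D3(BJ)/def2-SVP, in electronic energy, moves the barrier, counted from the reactant at its lowest located minimum, by 0.5 kcal/mol, which counts as about the same. For the polar case, going from the gas phase to the SMD (solvation model based on density) continuum model of acetonitrile at B3LYP-D3(BJ)/def2-SVP, in electronic energy, raises the barrier, counted from the reactant at its lowest located minimum, by 1.2 kcal/mol.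

Where does the step lead? The path shows a reaction energy in electronic energy between the minima at the two ends of the path at ωB97M-V/def2-TZVP//B3LYP-D3(BJ)/def2-SVP in the gas phase that comes to 10.5 kcal/mol. The calculation also offers a reaction energy in electronic energy between the minima at the two ends of the path at B3LYP-D3(BJ)/def2-SVP in the gas phase that comes to -1.2 kcal/mol. Full separation brings a reaction energy in electronic energy between the separate, relaxed molecules of the two sides at ωB97M-V/def2-TZVP//B3LYP-D3(BJ)/def2-SVP in the gas phase that comes to 13.7 kcal/mol. The blind forecast of 12.0 kcal/mol for the reaction energy in electronic energy between the separate, relaxed molecules of the two sides at ωB97M-V/def2-TZVP//B3LYP-D3(BJ)/def2-SVP in the gas phase came out 1.7 kcal/mol too low, which counts as a hit.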